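`F[C:5]1(CC2CCC2)[N:4]=[N:1]1`

Two groups stand on C5 in `F[C:5]1(CC2CCC2)[N:4]=[N:1]1>>F[C:5]CC1CCC1.[N:4]#[N:1]`: a fluorine atom and a methylene group that bears a cyclobutane ring. C5 is also a member of a three-membered ring, closed by N4 and N1, which are joined by a double bond and carry no further group.

As drawn, from left to right, this step is a loss of dinitrogen from a diazirine to a carbene.

Which bonds change? C5-N4 breaks, and C5-N1 breaks in the same step. N4-N1 rises to a triple bond, and this pair of atoms forms the separate molecule `N#N`.

What is new in the carbon product? In `F[C:5]CC1CCC1`, C5 bears two bonds, one to fluorine and one to the methylene group, and its three-membered ring is gone.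

The two barriers are taken from the reactant at its lowest located minimum; one level serves throughout, B3LYP-D3(BJ)/def2-SVP in the gas phase, for geometries and harmonic frequencies too; in this class one molecule passes through the saddle point.

Vibrations keep half a quantum each even at absolute zero: the zero-point energy; its change on the way to the saddle point goes into the barrier.

A correction of -2.3 kcal/mol leads from this step's barrier of 35.6 kcal/mol in electronic energy to 33.3 kcal/mol with zero-point energy.

Over 106 counted steps of the class: a median correction of -2.2 kcal/mol, -2.4 kcal/mol to -1.7 kcal/mol for four in five; this step's correction lies inside that range.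

For a further step of the class: its electronic barrier less 2.2 kcal/mol, margin 0.5 kcal/mol: enough in at least four of five counted steps.

Applied here the rule yields 33.4 kcal/mol, the calculation 33.3 kcal/mol; that leaves 0.1 kcal/mol, which is inside the margin.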